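The starting ring, `CN1[CH2:5][C:7](F)=[C:9](C)[CH2:3]1`, carries fluorine on C7 and a methyl group on C9, the two ends of its one carbon-carbon double bond, and a methyl group on its nitrogen. The right-hand side holds two molecules: the pyrrole `Cn1[cH:5][c:7](F)[c:9](C)[cH:3]1` and dihydrogen, `[H][H]`. As drawn, from left to right, this step is a loss of dihydrogen from a five-membered ring (a 1,4-elimination across the ring).

C5 and C3 are the ring's two methylene carbons, each with two hydrogens on the left and one on the right, and the nitrogen stands between them. C5 is the neighbour of the fluorine-bearing C7, and C3 is the neighbour of the methyl-bearing C9. H5 sits on C5 and H3 sits on C3, so the two hydrogens of the new molecule start on different carbons. The C5-H5 bond breaks, the C3-H3 bond breaks, and the new H5-H3 bond forms. In the ring, as the pyrrole is drawn, C5-C7 rises to a double bond, C9-C3 rises to a double bond, and C7-C9 drops to a single bond.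

A single level serves throughout, B3LYP-D3(BJ)/def2-SVP in the gas phase, for geometries and harmonic frequencies too; in this class one molecule becomes two; both reaction energies are differences between the separate, relaxed molecules of the two sides, product side less reactant side; free energies are for ideal gases at 298.15 K, each species at 1 atm. For this step the calculation gives a reaction energy of 9.2 kcal/mol in electronic energy and of -6.3 kcal/mol in free energy: its correction is -15.5 kcal/mol. One molecule ends as two, so vibration has turned into free motion: the entropy term alone comes to -9.5 kcal/mol; zero-point energy and thermal enthalpy make up the other -6.0 kcal/mol of the correction. Class aside, over 8,144 computed steps in which one molecule becomes two, none larger than 24 non-hydrogen atoms, the corrections have their median at -15.1 kcal/mol; -17.1 kcal/mol to -13.3 kcal/mol holds four in five; for a step whose class is not counted, that gives: electronic reaction energy less 15.1 kcal/mol, margin 2.0 kcal/mol. That margin comes from the steps counted, most of which lose a small molecule, and does not hold for every class: many steps that split a molecule take off about 18 kcal/mol. The 210 steps counted for this class have their median correction at -14.7 kcal/mol, and four in five of the corrections lie between -15.8 kcal/mol and -14.0 kcal/mol; this step lies inside that range. For a further step of the class: take 14.7 kcal/mol off its electronic reaction energy to obtain the one in free energy; margin 1.1 kcal/mol, that range's farthest reach from its median; such a margin covers the correction alone and says nothing of how accurate either reaction energy is. Worked on this step, the rule by the count of molecules gives -5.9 kcal/mol; computed: -6.3 kcal/mol; 0.4 kcal/mol apart, inside the count's margin of 2.0 kcal/mol. By the class's rule the estimate is 9.2 kcal/mol less 14.7 kcal/mol, or -5.5 kcal/mol: a gap of 0.8 kcal/mol to the computed -6.3 kcal/mol, inside that rule's margin of 1.1 kcal/mol; the nearer estimate is the coarser one.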